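`[BH3-:5][NH3+:8].Clc1ccc(C[CH:6]=[O:4])cc1`

Two bonds have to be made, H8-O4 and H5-C6, and two have to be broken, H8-N8 and B5-H5, all on this drawing: `[BH3-:5][NH3+:8].Clc1ccc(C[CH:6]=[O:4])cc1>>[BH2:5][NH2:8].Clc1ccc(C[CH2:6][OH:4])cc1`. As drawn, from left to right, this step is a transfer of two hydrogens from an amine borane to a carbonyl group. On the left stands the amine borane `[BH3-:5][NH3+:8]`, with B5 joined to N8. Boron carries three hydrogens, H5 among them, and a formal minus charge, while nitrogen carries three hydrogens, H8 among them, and a formal plus charge. Beside it stands the aldehyde `[O:4]=[CH:6]Cc1ccc(Cl)cc1`. Its carbonyl carbon C6 bears O4, one hydrogen and a methylene group, and that methylene links to a benzene ring with a chlorine para to it. On the right, the boron-nitrogen product `[BH2:5][NH2:8]` has two hydrogens on B5, two on N8 and no formal charges. H5 passes from B5 to C6, and H8 passes from N8 to O4. C6-O4 drops to a single bond. The other product is the alcohol `[OH:4][CH2:6]Cc1ccc(Cl)cc1`, where C6 carries two hydrogens, one of them the former H5, and O4 is a hydroxyl oxygen holding the former H8. Reaction energies are differences between the separate, relaxed molecules of the two sides; the geometries come from B3LYP-D3(BJ)/def2-SVP and stay the same at both levels; the comparison is of electronic energies in the gas phase. From M06-2X/def2-TZVP to ωB97M-V/def2-TZVP this step's reaction energy goes from -28.3 kcal/mol to -25.7 kcal/mol; the shift is +2.6 kcal/mol. For this class (296 counted steps), the median shift is +2.3 kcal/mol and eight of ten fall between +2.0 kcal/mol and +2.7 kcal/mol; this step, one of those counted, lies inside that span. Given a further step of the class, add 2.3 kcal/mol to its reaction energy at M06-2X/def2-TZVP to estimate the one at ωB97M-V/def2-TZVP, with a margin of 0.4 kcal/mol, that span's farthest reach from its median; what the margin covers is the shift's spread among the counted steps, not the error of either level. Applied to this step, the rule turns -28.3 kcal/mol into -26.0 kcal/mol (plus 2.3 kcal/mol); at ωB97M-V/def2-TZVP the calculation gives -25.7 kcal/mol; the two values lie 0.3 kcal/mol apart, inside the margin.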